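Two bonds have to form in `[CH2:6]=[N+:7]=[N-:4].C1COC([C:2]#[CH:1])O1>>C1COC([C:2]2=[CH:1][CH2:6][N:7]=[N:4]2)O1`: C6-C1 and N4-C2. C6 is the methylene carbon of the first partner, and N4 is its terminal nitrogen, which carries the formal negative charge, while N7 in the middle carries the formal positive one. C1 is the alkyne carbon that bears hydrogen, and C2 is the alkyne carbon that bears the ring with two oxygen atoms.

What else has to change in the drawing? C6-N7 drops to a single bond. C1-C2 drops to a double bond. No atom leaves either partner.

The step drawn here, read from left to right, is a 1,3-dipolar cycloaddition of a diazo compound to an alkyne.

Where does the path between the two ends run? Its saddle point and the minima on both sides were optimised at B3LYP-D3(BJ)/def2-SVP in gas phase. At the saddle point the reacting atoms form a ring of five atoms. Every other level in this text is a single point on those geometries.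

Two questions remain open. How high is the barrier at the geometry's own level, and what do the other levels give for this one saddle point?

What follows is electronic energy at B3LYP-D3(BJ)/def2-SVP in the gas phase, with each barrier counted from the complex of the two partners, wherever nothing else is named. The calculation arrives at a 16.8 kcal/mol barrier at B3LYP-D3(BJ)/def2-SVP in the gas phase, in electronic energy, above the complex of the two partners. The path closes with a reaction energy of -52.5 kcal/mol at B3LYP-D3(BJ)/def2-SVP in the gas phase, in electronic energy, between the minima at the two ends of the path.

What does a change of basis set give, with the functional kept? The single point with B3LYP-D3(BJ)/6-31G(d) comes to a 14.7 kcal/mol barrier at B3LYP-D3(BJ)/6-31G(d)//B3LYP-D3(BJ)/def2-SVP in the gas phase, in electronic energy, above the complex of the two partners. For the two ends of the path, this single point has a reaction energy of -57.1 kcal/mol at B3LYP-D3(BJ)/6-31G(d)//B3LYP-D3(BJ)/def2-SVP in the gas phase, in electronic energy, between the minima at the two ends of the path. Set beside the geometry's own level, from B3LYP-D3(BJ)/def2-SVP to B3LYP-D3(BJ)/6-31G(d)//B3LYP-D3(BJ)/def2-SVP the barrier, counted from the complex of the two partners, falls by 2.1 kcal/mol; both barriers are in electronic energy in the gas phase.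

And a change of functional, with the basis set of the geometry kept? The single point with ωB97X-D/def2-SVP comes to an 18.7 kcal/mol barrier at ωB97X-D/def2-SVP//B3LYP-D3(BJ)/def2-SVP in the gas phase, in electronic energy, above the complex of the two partners. The two ends of the path stand at a reaction energy of -59.2 kcal/mol at ωB97X-D/def2-SVP//B3LYP-D3(BJ)/def2-SVP in the gas phase, in electronic energy, between the minima at the two ends of the path. Set beside the geometry's own level once again, from B3LYP-D3(BJ)/def2-SVP to ωB97X-D/def2-SVP//B3LYP-D3(BJ)/def2-SVP the barrier, counted from the complex of the two partners, rises by 1.9 kcal/mol; both barriers are in electronic energy in the gas phase.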